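Let us begin with what the forecaster could see, and what not. It saw the two reactants, `[H]/N=[CH:8]/[CH:9]=C` and `[H]/N=[C:4](\C)[NH2:3]`, and the two products, `[H]/N=[C:4](\C)[CH:9]=C` and `[H]/N=[CH:8]/[NH2:3]`. It was told which bonds change. It saw no length, no bond order and no energy from any calculation.

Read the drawing yourself before we go on. In the one reactant the imine carbon C8 is bonded to the vinyl carbon C9. In the other reactant the carbon C4 bears a methyl group and the amino nitrogen N3. In the products the partners are exchanged. C4-C9 forms and N3-C8 forms. C8-C9 breaks and C4-N3 breaks. The four reacting atoms make a ring of four atoms at the transition state.

How high did the forecaster think the barrier would be? The forecaster reasoned that two single bonds must be given up and two made within a four-membered ring. It reasoned that the orbitals of such a ring would offer no favourable cyclic delocalisation. The forecaster thought that the lone pair on N3 could soften this by attacking C8. It thought that both imine carbons could pass electron density to their nitrogen atoms, and that the vinyl group could use its pi system to bridge C8 and C4. The forecaster judged that the bond from C8 to C9 and the bond from C4 to N3 would both be costly to give up. A very high barrier was therefore expected.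

Where would the transition state lie? The forecaster reasoned that an amidine unit and a conjugated azadiene would be present on both sides. The energy change was therefore expected to be small, and a central transition state was expected with it.

And the two new bonds? The forecaster argued that the lone pair should help the nitrogen transfer, so that N3-C8 should be fairly short at the transition state. The forecaster thought that the new carbon-carbon bond would be harder to make, so that C4-C9 should be considerably longer there.

The energies are electronic energies at B3LYP-D3/TZVP in the gas phase, each side as the set optimised it, each molecule on its own: the energies and the saddle point come from the RGD1 data set, which assigned the saddle point to this reaction with a trained classifier and reports no path followed from it at a DFT level. Ours are the bond orders (Wiberg, IAO basis) and the IAO charges, at B3LYP-D3(BJ)/def2-SVP on the set's geometries.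

Now to the geometry, bond by bond. The optimised saddle point has C4-C9 at 2.05 Å at the transition state. For this carbon-carbon distance, the forecast of 2.00 Å for C4-C9 was 0.05 Å too short, which counts as a hit. What about the nitrogen side? There the structure shows N3-C8 at 1.49 Å. The forecast of 1.55 Å for N3-C8 was 0.06 Å too long, which counts as a hit. The two bonds that break complete the ring of four, with C8-C9 at 2.13 Å and C4-N3 at 1.52 Å.

Lengths are one measure; bond orders are another. For the two forming bonds, the bond order of C4-C9 at the transition state, 0.38, is smaller than that of N3-C8, 0.87. For the two breaking bonds, the bond order of C4-N3 at the transition state, 0.84, is larger than that of C8-C9, 0.33.

How far has each bond come at the saddle point? On the forming pair: C4-C9 stands at 36% of its change in bond order at the transition state, and N3-C8 stands at 73% of its change in bond order. On the breaking pair: C8-C9 stands at 70% of its change in bond order, and C4-N3 stands at 29% of its change in bond order. You can set them against each other in pairs: at the transition state, N3-C8 is further along than C4-C9, and C8-C9 is further along than C4-N3 at the transition state. As one figure for how evenly the four bonds change, the analysis returns a synchronicity of 0.75 at the transition state. On average the four forming and breaking bonds stand at 52% of their change in bond order at the transition state. On the position of the saddle point, then, the blind forecast that the transition state would be central holds: this is a central transition state.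

That leaves the energies. Between the two sides the calculation finds a reaction energy of 1.5 kcal/mol. For the way back there is a 78.8 kcal/mol reverse barrier above the separate products. And how high is the forward climb? It comes out as an 80.3 kcal/mol barrier above the separate reactants. Here the blind forecast of 80.0 kcal/mol for the barrier was 0.3 kcal/mol too low, which counts as a hit.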